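`Br[C:5]([CH:3]=[CH2:9])=[CH2:1].O=C[C:6](Br)=[CH2:8]`

Six carbon atoms carry every change in this step, and at the saddle point they form a ring of six atoms: C9, C3, C5 and C1 of the diene `Br[C:5]([CH:3]=[CH2:9])=[CH2:1]`, and C8 and C6 of its partner `O=C[C:6](Br)=[CH2:8]`. What has to happen can be read from the drawn structures. C9-C6 forms and C1-C8 forms, and these are the two new bonds. C9-C3 drops to a single bond, and so does C5-C1. C6-C8 drops to a single bond as well, while C3-C5 rises to a double bond. The product `O=C[C@:6]1(Br)[CH2:9][CH:3]=[C:5](Br)[CH2:1][CH2:8]1` is a cyclohexene with one bromine on C5 and with the other bromine and the aldehyde group on C6. The diene reacts s-cis, and the approach is endo.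

So much for the drawing. What must be known before any barrier can be quoted? One has to know at which level the structures were optimised, and from where the height is counted. Here the level is B3LYP-D3(BJ)/def2-SVP in the gas phase and the energies are given in electronic energy, unless something else is named; a barrier is counted from the separated molecules. The other levels enter as single points on those same optimised structures of the saddle point and the minima.

How high is the barrier, then, and what does each level make of it? In the calculation, keeping the structures of the saddle point and of the minima on both sides as B3LYP-D3(BJ)/def2-SVP gave them, the barrier in electronic energy above the separated molecules in the gas phase is 7.4 kcal/mol at B3LYP-D3(BJ)/def2-SVP, 7.0 kcal/mol at B3LYP-D3(BJ)/6-31G(d) and 11.2 kcal/mol at M06-2X/6-31G(d).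

A sceptic asks next what lies at the other end of the step. At the geometry's own level the result is a reaction energy of -50.0 kcal/mol in electronic energy between the separate, relaxed molecules of the two sides at B3LYP-D3(BJ)/def2-SVP in the gas phase. With the other basis set comes a reaction energy of -49.9 kcal/mol in electronic energy between the separate, relaxed molecules of the two sides at B3LYP-D3(BJ)/6-31G(d)//B3LYP-D3(BJ)/def2-SVP in the gas phase. The third level yields a reaction energy of -54.7 kcal/mol in electronic energy between the separate, relaxed molecules of the two sides at M06-2X/6-31G(d)//B3LYP-D3(BJ)/def2-SVP in the gas phase.

What remains is the distance of each barrier from that of the geometry's own level. For the first of the two single-point levels, going from B3LYP-D3(BJ)/def2-SVP to B3LYP-D3(BJ)/6-31G(d)//B3LYP-D3(BJ)/def2-SVP, in electronic energy in the gas phase, moves the barrier, counted from the separated molecules, by 0.4 kcal/mol, which counts as about the same. For the second, going from B3LYP-D3(BJ)/def2-SVP to M06-2X/6-31G(d)//B3LYP-D3(BJ)/def2-SVP, in electronic energy in the gas phase, raises the barrier, counted from the separated molecules, by 3.8 kcal/mol.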